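`C[C:10]1=[CH:1][CH2:6][C:3](c2cccc(F)c2)=[CH:8][CH2:11]1`

I look at the groups first. A methyl group sits on C10, next to C11. A fluorinated aryl ring sits on C3, next to C6. The ring that bears the methyl group has six atoms. C6 and C11 are its two saturated carbons. C6 carries H6 and C11 carries H11. C1 and C8 carry one hydrogen each. C1-C10 and C8-C3 are drawn double. I write the step down.

`C[C:10]1=[CH:1][CH2:6][C:3](c2cccc(F)c2)=[CH:8][CH2:11]1>>C[c:10]1[cH:1][cH:6][c:3](-c2cccc(F)c2)[cH:8][cH:11]1.[H][H]`

The step drawn here, read from left to right, is a loss of dihydrogen from a cyclohexa-1,4-diene to an arene.

I commit to the list of drawn changes. H6-H11 forms. H6-C6 breaks. C11-H11 breaks.

Here is what one would expect from the structures. The forecaster pictured H6 and H11 moving across the ring in one concerted motion. It reasoned that a cyclic array of electrons would carry the change. It reasoned that no radicals or ions would appear. The path should pass a single saddle. The forecaster reasoned that the two carbon-hydrogen bonds would stretch in unison since each would sit beside one substituted and one unsubstituted alkene carbon. The forecaster expected a mildly exothermic step, so it judged that the transition state should lie midway. The forecaster reasoned that the methyl and aryl groups would stay remote from the breaking bonds. The forecaster judged the barrier by what such eliminations would typically demand.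

I set that aside and go to the calculation. The level is B3LYP-D3(BJ)/def2-SVP in the gas phase and the energies are given in electronic energy, unless something else is named; a barrier is counted from the minimum at the reactant end of the path. Bond orders are Wiberg bond orders in the IAO basis and charges are IAO charges.

The three bonds to watch are H6-H11, H6-C6 and C11-H11. I keep my eye on H6 and H11. 25% into the stretch of the path in which the bonds change, the electronic energy at B3LYP-D3(BJ)/def2-SVP in the gas phase stands at 43.6 kcal/mol above the minimum at the reactant end of the path; H6-H11 is 1.18 Å long (bond order 0.25), H6-C6 is 1.39 Å long (0.63), C11-H11 is 1.40 Å long (0.62).

Where does the transition state lie? The transition state comes at 35% of the stretch of the path in which the bonds change.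

Next I want the height of that saddle. The calculation finds a 46.4 kcal/mol barrier in electronic energy above the minimum at the reactant end of the path at B3LYP-D3(BJ)/def2-SVP in the gas phase. Beside it stands a 50.0 kcal/mol barrier in electronic energy above the minimum at the reactant end of the path at ωB97M-V/def2-TZVP//B3LYP-D3(BJ)/def2-SVP in the gas phase. On the height, the blind forecast of 42.0 kcal/mol for the barrier in electronic energy above the minimum at the reactant end of the path at B3LYP-D3(BJ)/def2-SVP in the gas phase came out 4.4 kcal/mol too low. The blind forecast that the transition state would be central holds: judged by how far the bond changes have come, the transition state is central.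

Do C11-H11 and H6-C6 go one after the other? The forecast that the two bonds would change together along the path holds: along the path C11-H11 and H6-C6 change together. At the saddle, C11-H11 and H6-C6 are about equally far along at the transition state.

And the shape of the path? The blind forecast that the path would run in one stage holds: the path runs in one stage.

Back to H6-C6 and C11-H11, and to H6-H11 as well. 50% into the stretch of the path in which the bonds change, the electronic energy at B3LYP-D3(BJ)/def2-SVP in the gas phase stands at 43.1 kcal/mol above the minimum at the reactant end of the path; H6-H11 is 0.89 Å long (bond order 0.66), H6-C6 is 1.66 Å long (0.26), C11-H11 is 1.67 Å long (0.25).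

The point at 50% of that stretch is not the path's end: its energy stands 44.7 kcal/mol above the minimum at the product end of the path. The step has a -1.6 kcal/mol reaction energy in electronic energy between the minima at the two ends of the path at B3LYP-D3(BJ)/def2-SVP in the gas phase.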